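`C[C@H:2]([C:4](CC#N)=[O:6])[Si:9](C)(C)C>>C/[CH:2]=[C:4](\CC#N)[O:6][Si:9](C)(C)C`

`CCO[C:4](=[O:6])[C@H:2](C)[Si:9](C)(C)C>>CCO/[C:4]([O:6][Si:9](C)(C)C)=[CH:2]\C`

Read from left to right, both reactions drawn here are of one class: each is a 1,3-shift of a silyl group from carbon to oxygen.

One group differs between the two, and it sits on C4: the cyanomethyl member has a cyanomethyl group there, the ethoxy member an ethoxy group. The rest of the drawing is shared. The reactant of the cyanomethyl member is a ketone, with C4 as the carbonyl carbon, O6 as its oxygen, and a methylene on C4 that carries the cyano group. The reactant of the ethoxy member is an ethyl ester with the same C4 and O6. In both, C2 is the carbon next to C4, and it bears a methyl group, a hydrogen and the trimethylsilyl group through Si9. The bond changes are the same in both: Si9-O6 forms and Si9-C2 breaks. C2-C4 rises to a double bond and C4-O6 drops to a single bond. Note the position: C4 keeps its three neighbours, and it is the middle atom of the chain from C2 to O6, so the varied group is bonded directly to that chain. The atom it puts on C4 is a methylene carbon in the cyanomethyl member and an oxygen in the ethoxy member. The cyanomethyl member ends as a silyl enol ether, the ethoxy member as a silyl ketene acetal, each with the trimethylsilyl group on O6.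

The zero of both barriers is the reactant at its lowest located minimum; every barrier below is computed at B3LYP-D3(BJ)/def2-SVP in the gas phase; the geometries come from B3LYP-D3(BJ)/def2-SVP for both kinds of energy, the harmonic frequencies from the same level; two barriers that lie 1.0 kcal/mol or less apart count as too close to call; a free energy here means 298.15 K and an ideal gas at 1 atm for every molecule.

For the cyanomethyl member the barrier in electronic energy is 34.9 kcal/mol, for the ethoxy member it is 37.9 kcal/mol; between the two lies a gap of 3.0 kcal/mol, the cyanomethyl member being the lower.

The cyanomethyl member comes to a barrier of 34.1 kcal/mol in free energy, the ethoxy member to one of 37.1 kcal/mol, a gap of 3.0 kcal/mol with the cyanomethyl member as the lower.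

The barriers move by -0.8 kcal/mol for the cyanomethyl member and by -0.8 kcal/mol for the ethoxy member between electronic energy and free energy; the gap, the ethoxy member's barrier less the cyanomethyl member's, stays at +3.0 kcal/mol: unchanged to the tenth.

Among 196 counted pairs that 185 reactions of the class form, a barrier's move has a median size of 0.4 kcal/mol, a gap's move one of 0.5 kcal/mol, and eight of ten gaps move by no more than 0.9 kcal/mol; of the 127 pairs with a called gap in electronic energy the order is the same in free energy for 105, the other way round for none and too close to call for 22; the class's count takes in this pair too.

As for a further pair of this class, carry the gap over from electronic energy to free energy unchanged and allow 0.9 kcal/mol, which covers eight cases of ten; a barrier by itself moves by 0.4 kcal/mol in the median, no further than a gap (0.5 kcal/mol); the 0.9 kcal/mol comes from the spread of the gaps' moves and says nothing of the error of the harmonic treatment.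

This pair's gap moves by 0.0 kcal/mol, within the allowance of 0.9 kcal/mol; and the order stands: the lower barrier is the cyanomethyl member's in electronic energy and in free energy.

How often such an estimate holds was counted on some computed cases of the class; for further cases it may hold less often.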